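Let me put the reaction down before anything else: `CC[C:9](C(=O)OC)=[N+:5]=[N-:4].c1coc([C:3]#[CH:8])c1>>CC[C@@:9]1(C(=O)OC)[N:5]=[N:4][C:3](c2ccco2)=[CH:8]1`. I read the reacting atoms off this one drawing. C9 is the diazo carbon, and it carries an ethyl group and the ester group. N5 is bonded to C9, and N4 is the terminal nitrogen. The other partner here is `[CH:8]#[C:3]c1ccco1`. C8 is its alkyne carbon with a hydrogen on it. C3 is the alkyne carbon that bears the group I vary, in this case the 2-furyl ring.

Now the change itself. Two bonds form, C9-C8 and N4-C3. The reacting atoms form a ring of five atoms. C9-N5 drops to a single bond. The alkyne's triple bond is drawn as a double bond in the product, `CC[C@:9]1(C(=O)OC)[CH:8]=[C:3](c2ccco2)[N:4]=[N:5]1`. N5 and N4 stand doubly bonded in that ring. The diazo partner `CCC(=[N+]=[N-])C(=O)OC` is the same in all five members. Only the alkyne differs.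

So what differs on C3? I sort the five as drawn. Two carry an unsaturated ring. In `[CH:8]#[C:3]c1ccncc1` the 4-pyridyl ring is joined to C3 through the carbon opposite its ring nitrogen. In the 2-furyl member the ring oxygen is bonded to the carbon that joins C3. The other three put a saturated carbon on C3. `[CH:8]#[C:3]C1OCCO1` has the 1,3-dioxolan-2-yl group, and the attached carbon holds two oxygens. `[CH:8]#[C:3]C(F)F` has the difluoromethyl group, with two fluorines on the attached carbon. `[CH:8]#[C:3]CC#N` has the cyanomethyl group, a methylene between C3 and the cyano group.

What would a forecaster say from these drawings alone? The forecaster reasoned that the diazo ester would react chiefly through its highest occupied orbital. It reasoned that a group on C3 should lower the barrier by lowering the unoccupied orbital of the alkyne or by extending its conjugation. The 4-pyridyl member was expected to have the lowest barrier, because its ring would do both. The 2-furyl member should come second, because its conjugated ring could spread the charge developing at C3. The difluoromethyl member should come third, with induction alone to help it. The cyanomethyl member should come fourth, because its cyano group would act from one carbon further out. The 1,3-dioxolan-2-yl member should have the highest barrier, as a saturated and weakly inductive group.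

I have the ordering to test, so I need energies. Here the level is ωB97M-V/def2-TZVP//B3LYP-D3(BJ)/def2-SVP in the gas phase, energies are told in electronic energy and a barrier is measured from the complex of the two partners, save where something else is named. The blind forecast that the barriers would rise in the order the 4-pyridyl member, the 2-furyl member, the difluoromethyl member, the cyanomethyl member and the 1,3-dioxolan-2-yl member does not hold: in rising order of the barrier in electronic energy above the complex of the two partners at ωB97M-V/def2-TZVP//B3LYP-D3(BJ)/def2-SVP in the gas phase: the difluoromethyl member, 18.9 kcal/mol; the cyanomethyl member, 20.2 kcal/mol, and the 2-furyl member, 20.3 kcal/mol, and the 1,3-dioxolan-2-yl member, 20.9 kcal/mol, about the same; the 4-pyridyl member, 22.4 kcal/mol. Across the five, the calculation gives a range of 3.5 kcal/mol between the lowest and the highest value of the barrier in electronic energy above the complex of the two partners at ωB97M-V/def2-TZVP//B3LYP-D3(BJ)/def2-SVP in the gas phase in the series. Beside it stands a range of 2.9 kcal/mol between the lowest and the highest value of the barrier in electronic energy above the complex of the two partners at B3LYP-D3(BJ)/def2-SVP in the gas phase in the series.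

Now the reaction energies. I take three members and stop there. Closing the ring gives a reaction energy for the difluoromethyl member of -46.5 kcal/mol in electronic energy between the minima at the two ends of the path at ωB97M-V/def2-TZVP//B3LYP-D3(BJ)/def2-SVP in the gas phase. Next I note a reaction energy for the cyanomethyl member of -47.4 kcal/mol in electronic energy between the minima at the two ends of the path at ωB97M-V/def2-TZVP//B3LYP-D3(BJ)/def2-SVP in the gas phase. Then comes a reaction energy for the 4-pyridyl member of -43.2 kcal/mol in electronic energy between the minima at the two ends of the path at ωB97M-V/def2-TZVP//B3LYP-D3(BJ)/def2-SVP in the gas phase.

Geometry is my next question. I stop at the saddle point and ask how far apart the reacting atoms still stand. I look at C9-C8. In rising order of the length of C9-C8 at the transition state: the 4-pyridyl member, 2.12 Å; the 2-furyl member, 2.19 Å, and the difluoromethyl member, 2.19 Å, and the 1,3-dioxolan-2-yl member, 2.22 Å, and the cyanomethyl member, 2.22 Å, about the same. The other new bond is N4-C3. Here I read N4-C3 at 2.40 Å at the transition state of the 4-pyridyl member and N4-C3 at 2.26 Å at the transition state of the 1,3-dioxolan-2-yl member.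

Bond order now. By bond order is meant the Wiberg bond order in the IAO basis, by charge the IAO charge, at B3LYP-D3(BJ)/def2-SVP. How far has each new bond come? The transition state is early in all five members. C9-C8 has made 35% of its change in bond order at the transition state of the 4-pyridyl member, and N4-C3 has made 21% of its change in bond order. I set the difluoromethyl member beside that: C9-C8 has made 32% of its change in bond order at the transition state of the difluoromethyl member, and N4-C3 has made 23% of its change in bond order.

One charge remains, on C8. The calculation places -0.20 e on C8, -0.22 e on C8 at the transition state of the 4-pyridyl member and -0.23 e on C8 at the transition state of the 1,3-dioxolan-2-yl member.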